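`O=[C:3]=[CH:9]F.FC(F)C[CH:4]=[O:8]`

On the ketene side, a fluorine atom and a hydrogen atom sit on the terminal carbon C9; on the aldehyde side, C4 bears a hydrogen atom and a methylene group, and that methylene group carries a difluoromethyl group: `O=[C:3]=[CH:9]F.FC(F)C[CH:4]=[O:8]>>O=[C:3]1[C@@H:9](F)[C@@H:4](CC(F)F)[O:8]1`. The step drawn here, read from left to right, is a [2+2] cycloaddition of a ketene with a carbonyl compound to a beta-lactone. The ketene is fluoroketene: an unlabelled oxygen atom is double-bonded to C3, and C3 is double-bonded to C9, with no further substituent on C3. The aldehyde has its carbonyl group at C4, double-bonded to O8, and its chain runs from C4 through the methylene group to the carbon bearing two fluorine atoms. Four atoms take part in the bond changes: C3 and C9 of the ketene, C4 and O8 of the aldehyde. Two bonds form, each joining one molecule to the other: C9-C4 links the terminal ketene carbon to the aldehyde carbon, and C3-O8 links the central ketene carbon to the aldehyde oxygen. In the same step, C9-C3 drops to a single bond and C4-O8 drops to a single bond. The product holds a new four-membered ring of C3, C9, C4 and O8: C3 is its carbonyl carbon, C9 bears fluorine and hydrogen, C4 bears hydrogen and the difluoroethyl chain, and O8 is the ring oxygen. C9 and C4 are both stereocentres as drawn, each with its configuration specified. Gas phase, electronic energies, barriers from the separated molecules; the geometries come from B3LYP-D3(BJ)/def2-SVP. 8.1 kcal/mol at B3LYP-D3(BJ)/def2-SVP, 11.9 kcal/mol at ωB97M-V/def2-TZVP: this step's barrier moves by +3.8 kcal/mol between the two. Over 357 steps of the class, computed alike, that change has a median of +4.8 kcal/mol; its middle eight tenths run from +3.5 kcal/mol to +6.6 kcal/mol: this step lies inside that span. For a next step of this class computed alike: add the class's median to the barrier at B3LYP-D3(BJ)/def2-SVP and allow for 1.8 kcal/mol: so near the sum came to the barrier at ωB97M-V/def2-TZVP in eight of ten or more of these steps. Tried on this step: 12.9 kcal/mol expected, 11.9 kcal/mol found at ωB97M-V/def2-TZVP: off by 1.0 kcal/mol, inside the allowance.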